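On the left of `CC(=O)c1ccc([C:3]#[N+:4][N-:2][C:5](C)=[O:9])cc1>>CC(=O)c1ccc(-[c:3]2[o:9][c:5](C)[n:2][n:4]2)cc1`, C3 carries a benzene ring, and the para position of that ring carries an acetyl group, which stands outside the bonds that change. C5 carries a methyl group and is doubly bonded to O9. N4 sits between C3 and N2, with a formal positive charge on N4 and a formal negative charge on N2.

As drawn, from left to right, this step is a ring closure of an N-acyl nitrile imine to a 1,3,4-oxadiazole.

Which atoms of the reactant can meet to make a ring? Along the open chain the atoms run C3, N4, N2, C5, O9. C3 stands at one end and O9 at the other, and a bond between these two ends closes a ring of five atoms.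

Which bonds change? C3-O9 forms, and it is the one new bond of the step. No bond breaks. C5-O9 drops to a single bond. N2-C5 gains double-bond character. C3-N4 is drawn as a triple bond in the reactant and as a ring bond in the product.

What is new in the product? Its ring holds O9 between C3 and C5, with N2 and N4 side by side on the other edge. C3 now bears the ring oxygen, the ring nitrogen N4 and the benzene ring with its acetyl group. C5 bears the ring oxygen, the ring nitrogen N2 and the methyl group. The drawn product has no formal charges.

What stays as it was? One molecule goes in and one comes out, with the same atoms. As drawn, no hydrogen atom moves, and the nitrogen-nitrogen bond joins N2 and N4 on both sides of the arrow.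

Geometries from B3LYP-D3(BJ)/def2-SVP; on them electronic energies in the gas phase, barriers from the reactant at its lowest located minimum. Between B3LYP-D3(BJ)/def2-SVP and ωB97M-V/def2-TZVP this step's barrier moves by -1.5 kcal/mol: from 6.0 kcal/mol to 4.5 kcal/mol. In its class, 97 steps computed alike, the same change comes to -1.6 kcal/mol in the median and to between -2.3 kcal/mol and -1.4 kcal/mol in eight of ten: this step lies inside that span. What to allow for on a next step of this class computed alike: 0.7 kcal/mol around the barrier at B3LYP-D3(BJ)/def2-SVP with the class's median added, as in eight of ten or more of these steps. On this step itself 6.0 kcal/mol with the median added gives 4.4 kcal/mol, 0.1 kcal/mol from the 4.5 kcal/mol at ωB97M-V/def2-TZVP: within that allowance; with nothing added the two barriers lie 1.5 kcal/mol apart; this step is one of the 97 steps counted.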